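What does swapping the trifluoromethoxy group for a 3-furyl group do to the breakdown of this tetrazole?

Good question, and the drawings alone take us some way. Start with the trifluoromethoxy member: `C[c:7]1[n:9][n:8][n:4](-c2cccc(OC(F)(F)F)c2)[n:6]1>>C[C:7]#[N+:6][N-:4]c1cccc(OC(F)(F)F)c1.[N:9]#[N:8]`. The five-membered ring holds C7, N9, N8, N4 and N6. C7 carries a methyl group, and N4 carries a benzene ring. Two bonds break, C7-N9 and N4-N8, and N8 and N9 leave as dinitrogen. The fragment left behind is drawn with a triple bond between C7 and N6 and a formal negative charge on N4.

The other member, `C[c:7]1[n:9][n:8][n:4](-c2cccc(-c3ccoc3)c2)[n:6]1`, differs at one place only. The varied group stands meta to N4 on the benzene ring, so it sits on no atom that loses a bond and on no neighbour of one.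

The forecaster pictured a product-like transition state with negative charge building on N4. It argued that a meta group could reach N4 only by induction. It judged that the trifluoromethoxy group would pull electron density from the ring and help that charge, while the 3-furyl group would give no such help. The forecaster concluded that the trifluoromethoxy member would have the lower barrier, and it guessed a size for the gap between the two members.

What follows is electronic energy at ωB97M-V/def2-TZVP on geometries from B3LYP-D3(BJ)/def2-SVP in the gas phase wherever nothing else is named, with each barrier counted from the minimum at the reactant end of the path. On the order of the two barriers, the blind forecast that the trifluoromethoxy member would have the lower barrier holds: the barrier in electronic energy above the minimum at the reactant end of the path at ωB97M-V/def2-TZVP//B3LYP-D3(BJ)/def2-SVP in the gas phase for the 3-furyl member, 46.9 kcal/mol, is higher than that for the trifluoromethoxy member, 45.5 kcal/mol. The blind forecast of 1.0 kcal/mol for the gap by which the trifluoromethoxy member would lie below the other, both barriers taken in electronic energy above the minimum at the reactant end of the path at ωB97M-V/def2-TZVP//B3LYP-D3(BJ)/def2-SVP in the gas phase, came out 0.4 kcal/mol too small, which counts as a hit. In the calculation, the barrier in electronic energy above the minimum at the reactant end of the path at ωB97M-V/def2-TZVP//B3LYP-D3(BJ)/def2-SVP in the gas phase of the 3-furyl member lies 1.4 kcal/mol above that of the trifluoromethoxy member.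

Now look inside each member's transition state. By bond order is meant the Wiberg bond order in the IAO basis, at B3LYP-D3(BJ)/def2-SVP. The question for each member is how far C7-N9 and N4-N8 have come. Here the two members are about the same in the mean share of their change in bond order that the two breaking bonds have made, the share of its change in bond order that C7-N9 has made, the share of its change in bond order that N4-N8 has made and the synchronicity, all at the transition state. As for the position on the path, the transition state is late in both members.

Next comes the far end of the step, where dinitrogen has left. There the reaction energy in electronic energy between the minima at the two ends of the path at ωB97M-V/def2-TZVP//B3LYP-D3(BJ)/def2-SVP in the gas phase for the trifluoromethoxy member, 18.3 kcal/mol, is lower than that for the 3-furyl member, 20.4 kcal/mol.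

How far the effect hangs on the method can be read from two further numbers. One is a barrier for the trifluoromethoxy member of 38.1 kcal/mol in electronic energy above the minimum at the reactant end of the path at B3LYP-D3(BJ)/def2-SVP in the gas phase. The other is a barrier for the 3-furyl member of 39.4 kcal/mol in electronic energy above the minimum at the reactant end of the path at B3LYP-D3(BJ)/def2-SVP in the gas phase.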